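In `CO[CH:7]=[C:2]=O.C1C[CH:8]=[CH:3]O1>>CO[C@@H:7]1[C:2](=O)[C@@H:3]2OCC[C@H:8]12`, two bonds have to be made, C7-C8 and C2-C3. Nothing is broken outright as drawn: C7-C2 drops to a single bond and C3-C8 drops to a single bond. Take the partners one at a time. The ketene `CO[CH:7]=[C:2]=O` has C2 as the middle carbon of its two adjacent double bonds, bonded to C7 on one side and to the carbonyl oxygen on the other, and C7 carries the methoxy group and one hydrogen. The other partner, `[CH:8]1=[CH:3]OCC1`, is a dihydrofuran, a five-membered ring with one oxygen and one carbon-carbon double bond, C3-C8. In that ring C3 is bonded to the oxygen and C8 to a methylene group. The new bonds pair the atoms off: C2 joins C3, the ring carbon that bears oxygen, and C7 joins C8. The double bond from C2 to its oxygen stands in the product too, so C2 ends as a ketone carbon. Follow the atoms round in `CO[C@@H:7]1[C:2](=O)[C@@H:3]2OCC[C@H:8]12`: C7 is bonded to C2, C2 to C3, C3 to C8 and C8 to C7, which closes a four-membered carbon ring, a cyclobutanone. The five-membered ring stays in place, now saturated, and shares C3-C8 with the new ring, so the product is bicyclic. The methoxy group stays on C7, on one side of the ketone carbon C2, and the ring oxygen stays on C3, on the other side of it. Three stereocentres appear, at C7, C3 and C8, and the product as drawn has a defined configuration at each. How high is the barrier of this step?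

Each number in a solvent rests on single points at the gas-phase geometries, in electronic energy at B3LYP-D3(BJ)/def2-SVP, and is set against the gas phase; the barrier is counted from the complex of the two partners; up to 0.5 kcal/mol counts as about the same. The calculation gives this step a barrier of 15.4 kcal/mol in the gas phase. In the conductor-like model acetonitrile lowers the barrier by 6.5 kcal/mol and toluene lowers it by 3.3 kcal/mol. In SMD acetonitrile lowers the barrier by 6.4 kcal/mol and toluene lowers it by 3.0 kcal/mol. For each solvent the two continuum models, the conductor-like one and SMD, give barriers within 0.5 kcal/mol of each other. The charges are IAO charges. The labelled atoms are C7 and C2 of the ketene and C8 and C3 of the five-membered ring, and at them C7-C8 and C2-C3 form, and C7-C2 and C3-C8 drop to single bonds. Signs aside, the labelled atoms bear 0.36 e less charge at the transition state than at the reactant end of the path. Of every 100 steps computed alike whose labelled atoms bear over 0.10 e less charge, signs aside, at the transition state, acetonitrile in the conductor-like model lowers the barrier in 31, leaves it about the same in 36 and raises it in 33: this step is one of the 31 with the lower barrier; in SMD acetonitrile lowers this step's barrier.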